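The reaction as drawn is `CC(C)[C@H]1C[C@H:4]1[OH:8]>>CC(C)[C@H]1C[C:4]1=[O:8].[H][H]`. On the left, a hydroxyl group, O8 with its hydrogen H8, and a further hydrogen, H4, share one carbon, C4, of a cyclopropane; one ring neighbour of C4 bears an isopropyl group and the other is a methylene carbon. This step is classed by the bonds that change in it: a hydrogen-hydrogen bond forms, a carbon-hydrogen bond breaks, a hydrogen-oxygen bond breaks and a carbon-oxygen single bond becomes a double bond; the other members are steps that start from one molecule, taken from two public data sets and computed anew, that share this pattern. Of a structure only the changing bonds, and which of them have an atom in common, decide on membership; 9 non-hydrogen atoms is the largest member's size. The reactant is a secondary alcohol, and both C4 and the ring carbon with the isopropyl group are stereocentres as drawn. H4 and H8 start on the two directly bonded atoms C4 and O8. C4-H4 breaks, O8-H8 breaks, and H4-H8 forms, a new bond between the two hydrogens. C4-O8 rises to a double bond. At the saddle point the reacting atoms form a ring of four atoms: C4, O8, H8 and H4. The step ends in two molecules. The organic product `CC(C)[C@H]1C[C:4]1=[O:8]` is a cyclopropanone, with C4 bearing O8 as a carbonyl oxygen and holding no hydrogen, and with O8 bearing none; `[H][H]` is molecular hydrogen, made of H8 and H4. Counted from the minimum at the reactant end of the path: electronic energies, gas phase, geometries from B3LYP-D3(BJ)/def2-SVP throughout. Between M06-2X/def2-TZVP and ωB97M-V/def2-TZVP this step's barrier moves by -1.9 kcal/mol: from 97.8 kcal/mol to 95.9 kcal/mol. Over 106 steps of the class, computed alike, that change has a median of -1.8 kcal/mol; its middle eight tenths run from -2.7 kcal/mol to -1.4 kcal/mol: this step lies inside that span. Take the barrier at M06-2X/def2-TZVP of a next step computed alike and add the median of its class; the barrier at ωB97M-V/def2-TZVP should lie within 0.9 kcal/mol of that: it held in eight of ten or more of these steps. On this step itself the barrier at M06-2X/def2-TZVP lies 1.9 kcal/mol from the one at ωB97M-V/def2-TZVP; the median added brings it to 96.0 kcal/mol, 0.1 kcal/mol away: within the allowance. This step is itself among the 106 steps counted.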